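Notes for later, on one alkyne and two orientations.

Look at the drawn partners. `[CH:7]#[N+:3][NH-:2]` is a three-atom chain: C7 at one end with one hydrogen, N3 in the middle with the formal plus charge, N2 at the other end with one hydrogen and the formal minus charge. `Clc1cccc(C[C:5]#[CH:6])c1` is a terminal alkyne: C6 carries a hydrogen and nothing else, while C5 carries a methylene group, and that methylene links to a benzene ring with a chlorine meta to it. I'll call that substituent the benzyl group. The two alkyne carbons differ in what sits on them, and the two chain ends differ in element.

Both chain ends have to reach the alkyne, and there are two ways to line them up. Way one is `[CH:7]#[N+:3][NH-:2].Clc1cccc(C[C:5]#[CH:6])c1>>Clc1cccc(C[c:5]2[nH:2][n:3][cH:7][cH:6]2)c1`. Here C7-C6 forms and N2-C5 forms, and the carbon with the benzyl group ends up bonded to N2, which keeps its hydrogen. This is the substituted carbon at nitrogen path, with product `Clc1cccc(Cc2ccn[nH]2)c1`. Way two is `[CH:7]#[N+:3][NH-:2].Clc1cccc(C[C:5]#[CH:6])c1>>Clc1cccc(C[c:5]2[cH:7][n:3][nH:2][cH:6]2)c1`. Here C7-C5 forms and N2-C6 forms, and the carbon with the benzyl group ends up between two ring carbons. This is the substituted carbon at carbon path, with product `Clc1cccc(C[c:5]2[cH:7][n:3][nH:2][cH:6]2)c1`. Either way two bonds form and a ring of five atoms closes: C5, C6, C7, N3, N2. What differs is which alkyne carbon meets which chain end.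

What would one guess from the structures alone? The forecaster pictured the benzyl group as an alkyl substituent with a weak pull from the ring behind it. It reasoned that this group would raise the orbital amplitude at C6 over that at C5. The forecaster thought that the chain would react chiefly through its occupied frontier orbital, with the larger lobe on C7. That pairing should put C7 onto C6 and N2 onto C5. The forecaster argued that the benzyl group should also sit better beside the small N2 end than beside C7 with its hydrogen. The forecaster expected that the substituted carbon at nitrogen path would have the lower barrier.

What follows is electronic energy at ωB97M-V/def2-TZVP on geometries from B3LYP-D3(BJ)/def2-SVP in the gas phase, with each barrier counted from the separated molecules, wherever nothing else is named. Concerning the two barriers, the blind forecast that the substituted carbon at nitrogen path would have the lower barrier does not hold: the barrier in electronic energy above the separated molecules at ωB97M-V/def2-TZVP//B3LYP-D3(BJ)/def2-SVP in the gas phase on the substituted carbon at carbon path, 8.6 kcal/mol, and that on the substituted carbon at nitrogen path, 7.7 kcal/mol, are about the same.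

What do the two saddle points look like? The reacting atoms form a ring of five atoms at both transition states. Each has two forming bonds to track, by distance and by bond order. The bond orders are of Wiberg's kind, in the IAO basis, at B3LYP-D3(BJ)/def2-SVP.

Take the orientation that joins C7 to C6: the optimised saddle point shows 2.30 Å for C7-C6 and 2.45 Å for N2-C5 at the transition state of the substituted carbon at nitrogen path. C7-C6 has covered 18% of the way to its product bond order, and N2-C5 has covered 14% of the way to its product bond order. C7-C6 and N2-C5 are about equally far along at the transition state of the substituted carbon at nitrogen path.

Over to the other orientation, where C7 meets C5 and N2 meets C6: this saddle point has 2.32 Å for C7-C5 and 2.38 Å for N2-C6 at the transition state of the substituted carbon at carbon path. C7-C5 has covered 18% of the way to its product bond order, and N2-C6 has covered 17% of the way to its product bond order. C7-C5 and N2-C6 are about equally far along at the transition state of the substituted carbon at carbon path.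

As for position along the reaction coordinate, the transition state is early in both paths.

Back to the energies. Set against each other, the barrier in electronic energy above the separated molecules at ωB97M-V/def2-TZVP//B3LYP-D3(BJ)/def2-SVP in the gas phase of the substituted carbon at nitrogen path and that of the substituted carbon at carbon path lie 0.9 kcal/mol apart, which counts as about the same. The substituted carbon at nitrogen path and the substituted carbon at carbon path lie too close to name a winner.

A second pair of barriers is worth keeping in these notes. The barrier in electronic energy above the separated molecules at B3LYP-D3(BJ)/def2-SVP in the gas phase on the substituted carbon at nitrogen path, 4.3 kcal/mol, is lower than that on the substituted carbon at carbon path, 5.7 kcal/mol.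

And the products? The reaction energy in electronic energy between the separate, relaxed molecules of the two sides at ωB97M-V/def2-TZVP//B3LYP-D3(BJ)/def2-SVP in the gas phase on the substituted carbon at nitrogen path, -112.1 kcal/mol, is lower than that on the substituted carbon at carbon path, -110.1 kcal/mol.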